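I begin where the forecaster began, with the drawing alone: `C[c:3]1[n:8][n:6][cH:9][n:1][n:4]1.C[Se][CH:7]=[CH2:5]>>C[Se][C@H:7]1[C@H:9]2[N:6]=[N:8][C@:3](C)([N:4]=[N:1]2)[CH2:5]1`.

As drawn, from left to right, this step is a Diels-Alder reaction of an azine with an alkene.

Partner A is `C[c:3]1[n:8][n:6][cH:9][n:1][n:4]1`, which bears N1, C3, N4, N6, N8 and C9, and partner B is `[CH2:5]=[CH:7][Se]C`, which bears C5 and C7.

I read the structures. The ring of partner A has six atoms, four of them nitrogen. C3 bears a methyl group. C9 bears a hydrogen. In partner B, C7 bears the selenium with its methyl group, and C5 is the methylene end. Two new carbon-carbon bonds must form, C3-C5 and C9-C7. In the drawn product N4-N1 and N8-N6 are double bonds, and C5-C7 has dropped from a double bond to a single bond. That much I can commit to from the drawing.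

Now the forecaster's thoughts. The forecaster thought of partner A as the electron-poor part. It reasoned that the selenium on C7 would push electron density into the double bond. That push should make C5 the carbon that advances furthest toward its partner. The forecaster reasoned that the methyl group on C3 would partly offset that push. It still expected C3-C5 to be the shorter and more developed bond, and it expected C9-C7 to lag noticeably. The forecaster guessed a length for each of the two bonds.

The height of the barrier came next. The forecaster reasoned that a single methyl group would leave the ring strongly electron-poor. It argued that a selenium-bearing alkene should be a potent donor, so the frontier gap should be small. It also assumed that bringing two molecules together would cost entropy. The forecaster weighed these and guessed a figure for the barrier. It expected a strongly exergonic reaction, so the transition state should come early. The forecaster pictured both forming bonds still long and the ring only mildly bent.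

I turn to the calculation and settle one question at a time. How many stages do I need? The path runs in one stage.

Now the saddle point, and I start with the methylated carbon. The optimised structure has C3-C5 measuring 2.05 Å at the transition state.

The forecast of 2.20 Å for C3-C5 came out 0.15 Å too long, which counts as a hit.

I go to the carbon bearing hydrogen. Here the structure has C9-C7 measuring 2.21 Å.

For this bond, the forecast of 2.45 Å for C9-C7 came out 0.24 Å too long.

I want a yardstick for both distances, so I go to the other end of the path. There I find C3-C5 measuring 1.56 Å at the product end of the path and C9-C7 measuring 1.56 Å.

Lengths are done. Energy is next, and I fix the convention. What follows is free energy (low modes after Grimme, 1 atm) at ωB97X-D/def2-SVP on geometries from B3LYP-D3(BJ)/def2-SVP in the gas phase wherever nothing else is named, with each barrier counted from the separated molecules.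

I split the climb into its parts. The 21.8 kcal/mol of electronic energy to distort partner A, the 10.9 kcal/mol of electronic energy to distort partner B and the electronic interaction energy of -22.9 kcal/mol between them add up to the barrier of 9.8 kcal/mol in electronic energy above the separated molecules at B3LYP-D3(BJ)/def2-SVP in the gas phase.

I compare the two partners. The electronic distortion energy of partner B at B3LYP-D3(BJ)/def2-SVP in the gas phase, 10.9 kcal/mol, is smaller than that of partner A, 21.8 kcal/mol.

I move to the quantity I really want. The calculation arrives at a barrier of 29.9 kcal/mol in free energy (low modes after Grimme, 1 atm) above the separated molecules at ωB97X-D/def2-SVP//B3LYP-D3(BJ)/def2-SVP in the gas phase.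

The blind forecast of 23.0 kcal/mol for the barrier in free energy (low modes after Grimme, 1 atm) above the separated molecules at ωB97X-D/def2-SVP//B3LYP-D3(BJ)/def2-SVP in the gas phase came out 6.9 kcal/mol too low.

What about the two ends of the reaction? Between them stands a reaction energy of -7.1 kcal/mol in free energy (low modes after Grimme, 1 atm) between the separate, relaxed molecules of the two sides at ωB97X-D/def2-SVP//B3LYP-D3(BJ)/def2-SVP in the gas phase.

I look at the frontier orbitals next. Two of them face each other here: the HOMO of partner B at -5.7 eV at B3LYP-D3(BJ)/def2-SVP and the LUMO of partner A at -3.0 eV at B3LYP-D3(BJ)/def2-SVP. I set the two possible pairings side by side. The gap from the HOMO of partner A to the LUMO of partner B at B3LYP-D3(BJ)/def2-SVP, 6.7 eV, is larger than the gap from the HOMO of partner B to the LUMO of partner A at B3LYP-D3(BJ)/def2-SVP, 2.7 eV.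

The last question is how far the electrons have moved at the saddle point. I need the definitions. Bond orders are Wiberg bond orders in the IAO basis and charges are IAO charges, at B3LYP-D3(BJ)/def2-SVP.

I count the charge on each molecule. Partner B has given up 0.16 e of charge at the transition state, and partner A has taken up 0.16 e of charge at the transition state.

I go to the ring bonds of partner A. The two nitrogen pairs show an N4-N1 bond order of 1.60 at the transition state and an N8-N6 bond order of 1.61. The alkene keeps a C5-C7 bond order of 1.45.

I finish with the new bonds. They carry a C3-C5 bond order of 0.43 and a C9-C7 bond order of 0.33. C3-C5 has made 46% of its change in bond order, and C9-C7 has made 35% of its change in bond order. The two forming bonds have made 41% of their change in bond order on average.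

The blind forecast that the transition state would be early does not hold: this is a central transition state.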